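In `C[C:4](=O)[O:2]/[C:6](C)=[N:5]/c1cccc(Cl)c1>>C[C:4](=O)[N:5](c1cccc(Cl)c1)[C:6](C)=[O:2]`, N5-C4 has to be made and O2-C4 has to be broken: which atoms carry these two bonds, and what else changes between the two drawn molecules?

The step drawn here, read from left to right, is a Mumm rearrangement.

The reactant is an open-chain isoimide, and neither molecule carries a formal charge. Its O2 is a bridging oxygen with two carbon neighbours: C4, the carbonyl carbon of an acetyl group, and C6, the carbon of an imine unit. C6 bears a methyl group and is double-bonded to N5. N5 carries a phenyl ring with a chlorine at the meta position. The product is an imide, in which N5 is a three-connected nitrogen that holds the aryl ring, C4 and C6. Each of the two carbonyl carbons on N5 bears a methyl group, C4 with its original carbonyl oxygen and C6 with O2 as its carbonyl oxygen. O2 and N5 both stand on C6 in the reactant and in the product, and C4 is the atom that passes between them. C6-O2 rises to a double bond, and C6-N5 drops to a single bond.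

Nothing was optimised in a solvent model: the gas-phase geometries are kept, and the energy in such a model is computed on them as they are; barriers are heights above the reactant at its lowest located minimum; barriers are told in electronic energy, at B3LYP-D3(BJ)/def2-SVP. This step's barrier is 17.0 kcal/mol in a conductor-like polarizable continuum model of acetonitrile and 16.3 kcal/mol in the SMD (solvation model based on density) continuum model of acetonitrile; the shift with the change of model is -0.7 kcal/mol. Looking at all 155 counted steps of this class, a median shift of -0.5 kcal/mol is found, and a span of -0.8 kcal/mol to -0.3 kcal/mol for eight of ten; this step, itself counted, lies within that span. If a further step of this class is in question, to get the barrier in the SMD model of acetonitrile, take 0.5 kcal/mol off the one in the conductor-like model of acetonitrile; the margin that goes with the estimate is 0.3 kcal/mol, the farthest that the span runs from its median; that margin is on the change of model alone; more than half of the median shift is margin here (0.3 kcal/mol of 0.5 kcal/mol): the direction carries to a further step, the size much less so. Taking this step as the case, 17.0 kcal/mol less 0.5 kcal/mol is 16.5 kcal/mol, and the calculation in the SMD model of acetonitrile has 16.3 kcal/mol, a distance of 0.2 kcal/mol, inside the margin; had nothing been taken off, 0.7 kcal/mol would lie between the two.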